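`CO[C:4]([O:2][CH2:7][C:6](c1ccccc1)=[CH2:3])=[S:5]>>CO[C:4](=[O:2])[S:5][CH2:3][C:6](c1ccccc1)=[CH2:7]`

`CO[C:4]([O:2][CH2:7][C:6](c1cccnc1)=[CH2:3])=[S:5]>>CO[C:4](=[O:2])[S:5][CH2:3][C:6](c1cccnc1)=[CH2:7]`

The two reactions drawn here belong to one class: read from left to right, each is a [3,3] rearrangement of an O-allylic thiono compound to the S-allylic thiolo compound, drawn as one step.

The same in both reactions are the reacting atoms and the changes drawn at their bonds. Each reactant has a carbon, C4, that carries a methoxy group, a double bond to S5 and a single bond to O2. O2 is bonded to the methylene carbon C7, C7 is bonded to C6, and C6 is doubly bonded to the terminal methylene carbon C3. In each reaction the new bond S5-C3 forms and O2-C7 breaks. C4-O2 rises to a double bond, S5-C4 drops to a single bond, C7-C6 rises to a double bond and C6-C3 drops to a single bond. O2, C7, C6, C3, S5 and C4 make up the ring of six reacting atoms. The one group that differs stands on C6: the phenyl member has a phenyl ring there, and the 3-pyridyl member has a 3-pyridyl ring, in which a nitrogen takes the place of one ring carbon and is separated by one carbon from the ring carbon bound to C6. C6 belongs to neither S5-C3 nor O2-C7, and it is bonded to C3 and to C7, the carbons at which those bonds form and break. Each product has C4 doubly bonded to O2, S5 joined to C3, and C7 as a terminal methylene carbon doubly bonded to C6, which keeps its ring.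

The energies at both levels rest on the geometries optimised at B3LYP-D3(BJ)/def2-SVP; which barrier is the lower is said only for gaps over 1.0 kcal/mol; the barriers are told in electronic energy, in the gas phase; the zero of both barriers is the reactant at its lowest located minimum. At B3LYP-D3(BJ)/def2-SVP the barrier is 23.7 kcal/mol for the phenyl member and 25.4 kcal/mol for the 3-pyridyl member: the two lie 1.7 kcal/mol apart, and the phenyl member has the lower barrier. The phenyl member's barrier stands at 29.3 kcal/mol and the 3-pyridyl member's at 29.8 kcal/mol at ωB97M-V/def2-TZVP, a gap of 0.5 kcal/mol: too close to call. The barriers move by +5.6 kcal/mol for the phenyl member and by +4.4 kcal/mol for the 3-pyridyl member between B3LYP-D3(BJ)/def2-SVP and ωB97M-V/def2-TZVP: the gap (the 3-pyridyl member's barrier less the phenyl member's) goes from +1.7 kcal/mol to +0.5 kcal/mol and so moves by 1.2 kcal/mol. Taking the counted pairs of the class together, 143 pairs of 121 reactions, the median size of a barrier's move is 5.1 kcal/mol, that of a gap's move 0.4 kcal/mol; 0.8 kcal/mol or less holds for eight of ten gaps; the order that is called at B3LYP-D3(BJ)/def2-SVP, in 79 pairs, stands at ωB97M-V/def2-TZVP in 68, is turned round in none and is too close to call in 11; this pair is one of those counted. Where a further pair of the class comes in, take the gap at B3LYP-D3(BJ)/def2-SVP as the estimate of the gap at ωB97M-V/def2-TZVP, usually to within 0.8 kcal/mol; a barrier by itself moves by 5.1 kcal/mol in the median, at least twice as far as a gap (0.4 kcal/mol); none of these numbers says how accurate either level is. For this pair the gap's move is 1.2 kcal/mol: beyond the 0.8 kcal/mol of eight in ten; and the order that is called at B3LYP-D3(BJ)/def2-SVP cannot be called at ωB97M-V/def2-TZVP.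

How often such an estimate holds was counted on some computed cases of the class; for further cases it may hold less often.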